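The step as drawn is `c1c(-c2ncnc(Nc3ccc(CN)cc3)[c:7]2[O-:3])ccc(C)c1.c1cc([CH2:2][Br:4])ccc1F>>c1(ccc(cc1)CN)Nc1ncnc(-c2ccc(C)cc2)[c:7]1[O:3][CH2:2]c1ccc(F)cc1.[Br-:4]`.

O3 carries the formal negative charge of the substrate and is bonded to C7, a ring carbon of a six-membered ring that holds two nitrogens. The ring carbon on one side of C7 bears a methylphenyl ring. The ring carbon on the other side bears an amino nitrogen, and that nitrogen is linked to a phenyl ring with an aminomethyl group on it. In the other molecule, C2 is a methylene carbon with two substituents: Br4 and a phenyl ring that carries fluorine.

The change drawn is a substitution of halide by an aryloxide.

Which bonds have to change? O3-C2 forms and C2-Br4 breaks, which leaves bromide as an ion on the product side. The ring, its nitrogens and the groups on the neighbouring carbons take no part in either change as drawn.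

How long is the bond that must break on the reactant side? The calculation returns a C2-Br4 length of 1.98 Å in the path's first minimum.

What do the two bonds look like at the transition state, and how close to a straight line do the three atoms stand? The computed structure shows lengths of 2.04 Å for O3-C2 and 2.51 Å for C2-Br4 in the transition state, with O3-C2-Br4 at 165° at the saddle point. For comparison, the product has O3-C2 of length 1.45 Å in the path's last minimum.

How much bonding do those two distances carry? For this question, charges and Wiberg bond orders are from GFN2-xTB. The saddle point has O3-C2 with a bond order of 0.31 in the transition structure and C2-Br4 with a bond order of 0.44.

O3 is also bonded to C7. What does that bond look like at the same point? Here the computed structure has C7-O3 with a bond order of 1.27.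

Which of the two molecules gives electrons? The substrate has given up charge at the saddle point, and the fluorobenzyl bromide has taken up charge at the transition state.

How high, then, is the step?

Energies and structures were computed with OrbMol v2, a neural network potential. For this last question, gas-phase electronic energy is meant, counted from the partners' complex, unless said otherwise. In the calculation, this step has a 15.4 kcal/mol barrier. The barrier comes from a single initial conformer. The potential approximates ωB97M-V with def2-TZVPD.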